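Which step, on the way from the electronic barrier to the free energy, moves the gap between the barriers of two reactions by the most?

`CC(=O)[C:14](C)=[CH2:12]` and `O=[C:11]=[O:5]` are the starting molecules of the first reaction, and `[CH4:6]` and `N/[C:4]([C-:10]=[NH2+:1])=[N:3]\O` are those of the second. The opening pair is a ketone and carbon dioxide. The carbonyl carbon of the ketone bears a methyl group on one side and the alkene carbon C14 on the other. C14 bears a methyl group of its own and is joined by a double bond to C12, a methylene end with two hydrogens. The carbonyl group and the alkene are neighbours, one single bond apart. In carbon dioxide the central carbon C11 has a double bond to each of two oxygens, and one of the two carries the label O5.

The other pair is methane and a small neutral molecule built on two carbons. Methane is the carbon C6 with four bonds to hydrogen, and one of these hydrogens is called H6 here. In the partner, C4 and C10 are joined by a single bond. C4 bears an amino group and is joined by a double bond to N3, and N3 carries a hydroxy group. C10 bears no hydrogen and has a negative formal charge. It is joined by a double bond to N1, a nitrogen with two hydrogens and a positive formal charge. The two formal charges cancel over the molecule.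

The first reaction ends at `CC(=O)[C:14]1(C)[O:5][C:11](=O)[CH2:12]1`. Two new bonds appear in it, and each joins an atom of carbon dioxide to the ketone. C12-C11 forms between the methylene end and the central carbon of carbon dioxide. C14-O5 forms between the alkene carbon and the labelled oxygen. In the same step C14-C12 drops to a single bond, and C11-O5 drops to a single bond. The atoms C14, O5, C11 and C12 now stand in a ring of four atoms, a lactone. C11 holds its unlabelled oxygen as a carbonyl group on the ring. C14 holds its methyl group and the acetyl group, the part of the ketone that goes through unchanged. Every hydrogen stays on the carbon that bore it at the start. At the transition state the reacting atoms form a ring of four atoms.

The second reaction ends at `N/[C:4](=[C:10](\[NH2:1])[CH3:6])[NH:3]O`. Two new bonds appear here too, and one bond breaks. C6-C10 forms between the carbon of methane and the carbon that bore the negative formal charge. N3-H6 forms between the nitrogen with the hydroxy group and the hydrogen from methane. C6-H6 breaks, and methane comes apart into a methyl group on C10 and a hydrogen on N3. In the same step C10-N1 drops to a single bond, N3-C4 drops to a single bond, and C4-C10 rises to a double bond. C10 now carries the methyl group and N1, which is an amino group with no charge. N3 carries the hydroxy group and the former H6, and the nitrogen-oxygen bond stands unchanged. C4 keeps its amino group. Both formal charges are gone, and the product is an open chain in which each carbon of the new double bond bears an amino group. At the transition state five of the six named atoms form a ring, and a bond that changes lies outside it.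

Both reactions take two molecules to one, and in both two new bonds appear. In each drawing one of the new bonds joins two carbons. The other new bond joins carbon to oxygen in the first reaction and nitrogen to hydrogen in the second. The ketone and carbon dioxide bring four double bonds and the lactone keeps two; methane and its partner bring two and the open chain keeps one. The first reaction ends with a ring and the second with none. The first reaction starts without formal charges and the second starts with a separated pair of them.

Read across the two drawings, in the second reaction a hydrogen is among the atoms whose bonds form or break, in the first reaction none is; both start from two molecules and end as one; the two are paired because their electronic barriers lie within 5.0 kcal/mol, their heavy atoms within three, they share no molecule and are not of one class. Counted off the drawings, the ketone has eight bonds to hydrogen and carbon dioxide none, while methane has four and its partner five. The first reaction counts nine atoms other than hydrogen and the second seven.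

Each barrier is counted from the separated molecules; all stand at ωB97M-V/def2-TZVP on geometries from B3LYP-D3(BJ)/def2-SVP in the gas phase. Temperature 298.15 K; zero-point and thermal terms from a frequency calculation at B3LYP-D3(BJ)/def2-SVP.

The first reaction's barrier in kcal/mol: electronic energy 51.1; with zero-point energy 51.2; enthalpy 50.5; free energy (harmonic, 1 atm) 61.5; free energy (low modes after Grimme, 1 M) 59.9. The second reaction's barrier in kcal/mol: electronic energy 56.0; with zero-point energy 54.2; enthalpy 53.3; free energy (harmonic, 1 atm) 63.1; free energy (low modes after Grimme, 1 M) 61.5.

Each pair goes in as two molecules and comes out as one: the lactone ring in the first reaction, the open chain with its two amino groups in the second. Moving the standard state from 1 atm to 1 M lowers both free-energy barriers by 1.9 kcal/mol at 298.15 K (RT ln 24.46): in each reaction two molecules become one saddle point. What is left of the last step once the standard state is set aside, +0.3 in the first reaction and +0.3 kcal/mol in the second, is the low modes' treatment after Grimme.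

In electronic energy the second reaction's barrier is the higher by 4.9 kcal/mol, in free energy (low modes after Grimme, 1 M) by 1.6 kcal/mol: the gap has shrunk by 3.3 kcal/mol. Zero-point energy gives +1.9, the step to enthalpy +0.2, the step to free energy +1.2 and the last step 0.0 kcal/mol to the first reaction's barrier less the second's: in sum +3.3 kcal/mol, from -4.9 kcal/mol in electronic energy to -1.6 kcal/mol in free energy (low modes after Grimme, 1 M); a plus raises the first reaction's barrier against the second's. No other step moves the gap as far as zero-point energy does; that step leads in 57 of every 100 pairs of this kind (a hydrogen at the changing bonds in one reaction alone; both from two molecules to one) drawn as this one is, computed alike, in which one step leads at all. With zero-point energy the second reaction's barrier changes by -1.8 and the first reaction's by +0.1 kcal/mol: the lower step, by 1.9 kcal/mol, is the second reaction's.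

C6-H6 sits in methane, where it joins the carbon C6 to the hydrogen that ends on N3 in the open-chain product. Held against both drawings, the first reaction has eight modes above 2,500 cm-1 in the two separate molecules and eight at the saddle point; the second has nine and eight; in both the first count equals the number of bonds to hydrogen atoms; the second reaction has one such mode fewer at its saddle point and one bond to hydrogen that breaks, C6-H6; the first reaction has none fewer and none that breaks. For the ketone with carbon dioxide and for methane with its partner, the first reaction's zero-point step has 0.0 from the modes above 2,500 cm-1 and +0.1 kcal/mol from all other modes together, the second's -4.8 and +3.0 kcal/mol: the part of the modes above 2,500 cm-1 is the lower in the second reaction, by 4.8 kcal/mol. In the pair at hand, methane hands a hydrogen to its partner, and the zero-point step is the lower where a hydrogen is among the atoms whose bonds form or break, as in 67 of 100 pairs of this kind; here every pair of the kind is counted, whichever step leads, and only the two zero-point steps are compared. In the second reaction one stretch of a bond to hydrogen, a mode above 2,500 cm-1, is there in the two separate molecules and not at the saddle point: that of the bond that breaks; its zero-point energy comes off the barrier; of the 4.8 kcal/mol that the modes above 2,500 cm-1 put between the two zero-point steps, all other modes together take back 2.9 kcal/mol.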